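What can be said about this barrier before anything is computed for this molecule? The structures come before the numbers. The reactant is `N[c:7]1o[cH:2][c:4](N)[c:1]1O`, one ring of five atoms: an oxygen, C7, C1, C4 and C2. C7 and C4 both bear an amino group, C1 bears a hydroxy group, and C2 bears a hydrogen. The product is `N[C:7]12O[CH:2]1[C:4](N)=[C:1]2O`. What has happened between the two drawings? C7 and C2, the two carbons on either side of the ring oxygen, are joined by a new bond: C7-C2 forms. With the oxygen they now make a ring of three atoms, and with C1 and C4 they make a ring of four atoms, so the product is bicyclic. As drawn in the product, C7-C1 and C4-C2 are single bonds and C1-C4 is a double bond. Nothing leaves the molecule and nothing adds to it.

Which other reactions may speak for this one, and by what are they counted as its kin?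

The members of the class share this much: C7-C2 forms, and C7-C1 and C1-C4 and C4-C2 change their bond order, from one reactant molecule, in the RGD1 data set, computed anew at B3LYP-D3(BJ)/def2-SVP. Nothing else is shared by rule. The numbers of the class are counted over the 39 reactions of this class from the RGD1 data set that we have computed anew, each with a path of our own that joins its two ends.

Before a number from such a set is borrowed, a sceptic wants to know what kind of number it is. As for the convention, energies are given in electronic energy at ωB97M-V/def2-TZVP//B3LYP-D3(BJ)/def2-SVP in the gas phase, unless something else is named, and a barrier is counted from the minimum at the reactant end of the path. The next thing to know is how closely the set predicts its own members, and the test yields a mean absolute error of 5.7 kcal/mol for the card's own estimate of the barrier in electronic energy (the median of the other members), each member left out in turn.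

Where does the set itself lie? Its middle is a median barrier of the class of 86.2 kcal/mol in electronic energy above the minimum at the reactant end of the path. Its spread is marked at one end by a 10th-percentile barrier of the class of 75.5 kcal/mol and at the other by a 90th-percentile barrier of the class of 91.3 kcal/mol. The median is the anchor, and it is a number of the set, not this reaction's barrier.

What does this give for the molecule at hand? Here the class card's estimate of 86.3 kcal/mol for the barrier in electronic energy above the minimum at the reactant end of the path at ωB97M-V/def2-TZVP//B3LYP-D3(BJ)/def2-SVP in the gas phase, made without this reaction, came out 12.4 kcal/mol too high.

What did that estimate have to be held against? For this reaction's own path the calculation finds a barrier of 73.9 kcal/mol in electronic energy above the minimum at the reactant end of the path at ωB97M-V/def2-TZVP//B3LYP-D3(BJ)/def2-SVP in the gas phase. And where does the bicyclic product stand against the reactant? The two ends of the path are separated by a reaction energy of 53.1 kcal/mol in electronic energy between the minima at the two ends of the path at ωB97M-V/def2-TZVP//B3LYP-D3(BJ)/def2-SVP in the gas phase. On the place of the saddle point along the path, this is a central transition state.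

The same question can be put to the geometry. How far apart are C7 and C2 at the saddle points of the set? The collected structures show a median C7-C2 length of 1.86 Å at the transition states of the class, between a 10th-percentile C7-C2 length of 1.82 Å and a 90th-percentile C7-C2 length of 1.94 Å. Carried over to this molecule, the class card's estimate of 1.86 Å for C7-C2 at the transition state, made without this reaction, came out 0.02 Å too long. The optimised saddle point of this reaction, where the reacting atoms C2 and C7 form a ring of three atoms with the bridging oxygen, has C7-C2 at 1.84 Å at the transition state.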